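Begin at the reactant end of the path, and take nothing on trust but the drawing: `CC[N:2]=[N+:9]=[N-:1].c1cncc(C[C:5]#[CH:4])c1>>CC[n:2]1[n:9][n:1][cH:4][c:5]1Cc1cccnc1`. Two molecules stand on the left. In the first, an ethyl group sits on N2, and the chain runs N2, N9, N1, with a formal positive charge on N9 and a formal negative charge on N1. In the second, C4 carries a hydrogen, C5 carries a methylene group, and that methylene group leads on to a six-membered ring with one nitrogen atom in it. C5 and C4 share a triple bond.

The step drawn here, read from left to right, is a 1,3-dipolar cycloaddition of an azide to an alkyne.

Read the right side atom by atom. N2 is now bonded to C5 and N1 is bonded to C4, so a ring of five atoms closes: N2, N9, N1, C4, C5. Two bonds form, N2-C5 and N1-C4. No bond breaks in the drawing, and the formal charges are gone. The ethyl group stays on N2 and the methylene group stays on C5, on neighbouring atoms of the new ring.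

Numbers need terms. Fix them now: the setting, unless another is named: electronic energy, B3LYP-D3(BJ)/def2-SVP, the gas phase; a barrier is measured from the complex of the two partners. For the bonds, by bond order is meant the Wiberg bond order in the IAO basis, by charge the IAO charge.

Take the pairs N2 with C5 and N1 with C4: how far apart do they stand, how strongly are they bonded, and at what energy? In the calculation, once 25% of the stretch of the path in which the bonds change lies behind, the electronic energy at B3LYP-D3(BJ)/def2-SVP in the gas phase has come to 18.6 kcal/mol above the complex of the two partners; N2-C5 measures 2.27 Å (bond order 0.21), N1-C4 measures 2.19 Å (0.26).

Where, then, does the transition state lie? Along the computed path, the transition state is reached at 30% of the stretch of the path in which the bonds change.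

And how high is it? The climb comes out as a barrier of 18.9 kcal/mol in electronic energy above the complex of the two partners at B3LYP-D3(BJ)/def2-SVP in the gas phase. Beside it stands a barrier of 23.9 kcal/mol in electronic energy above the complex of the two partners at ωB97M-V/def2-TZVP//B3LYP-D3(BJ)/def2-SVP in the gas phase.

How far have the two forming bonds come at that saddle point? Early or late is judged here by the bond orders: on average the two forming bonds have come 22% of their way at the transition state (early under 40%, late over 60%), which makes it early; the place on the way, in per cent of the stretch, is a second measure. Along the path the bonds change in one stage.

Look again at N2-C5 and N1-C4: what do they measure near the close of the stretch, and where does the energy stand? By the calculation, once 96% of the stretch of the path in which the bonds change lies behind, the electronic energy at B3LYP-D3(BJ)/def2-SVP in the gas phase has come to 54.1 kcal/mol below the complex of the two partners; N2-C5 measures 1.51 Å (bond order 1.13), N1-C4 measures 1.40 Å (1.28). At 96% of that stretch the path is not yet at its end: the energy there lies 15.3 kcal/mol above the minimum at the product end of the path. The calculation gives the step a reaction energy in electronic energy between the minima at the two ends of the path at B3LYP-D3(BJ)/def2-SVP in the gas phase that comes to -69.4 kcal/mol.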